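Bonds to make in `N#Cc1cccc([C:5]#[N+:3][O-:8])c1.C1CC1[C:6]#[CH:9]>>N#Cc1cccc(-[c:5]2[n:3][o:8][c:6](C3CC3)[cH:9]2)c1`: C5-C9 and O8-C6. No bond breaks in the drawing. C5-N3 and C9-C6 are triple bonds on the left and ring bonds on the right, and the formal charges on N3 and O8 are gone on the product side. C5, N3, O8, C6 and C9 end up in one five-membered ring, with the cyclopropyl group on C6, the cyano-bearing benzene ring on C5 and a hydrogen on C9.

The step drawn here, read from left to right, is a 1,3-dipolar cycloaddition of a nitrile oxide to an alkyne.

Open for me: how high is the climb to the saddle point, and which number earns the name barrier? How far does that number move with the kind of energy, and how far with the level?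

Convention for these notes: unless the sentence names something else, read every energy as electronic energy at ωB97M-V/def2-TZVP on geometries from B3LYP-D3(BJ)/def2-SVP in the gas phase and every barrier as measured from the separated molecules. Start from the bare electronic energy, where the calculation gives a barrier that comes to 14.2 kcal/mol in electronic energy above the separated molecules at ωB97M-V/def2-TZVP//B3LYP-D3(BJ)/def2-SVP in the gas phase.

Next kind, zero-point energy: the saddle point stands at a barrier that comes to 14.4 kcal/mol in electronic energy with zero-point energy above the separated molecules at ωB97M-V/def2-TZVP//B3LYP-D3(BJ)/def2-SVP in the gas phase. At B3LYP-D3(BJ)/def2-SVP in the gas phase, electronic energy with zero-point energy in place of electronic energy moves the barrier, counted from the separated molecules, by 0.2 kcal/mol: the two values count as about the same.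

The enthalpy of activation is the enthalpy difference between the saddle point and the reactants at a given temperature, with zero-point and thermal energy counted on top of the electronic energy. For this step I note a barrier that comes to 14.3 kcal/mol in enthalpy above the separated molecules at ωB97M-V/def2-TZVP//B3LYP-D3(BJ)/def2-SVP in the gas phase. At B3LYP-D3(BJ)/def2-SVP in the gas phase, enthalpy in place of electronic energy moves the barrier, counted from the separated molecules, by 0.1 kcal/mol: the two values count as about the same.

Free energy comes next, and the saddle point now stands at a barrier that comes to 26.1 kcal/mol in free energy (harmonic, 1 atm) above the separated molecules at ωB97M-V/def2-TZVP//B3LYP-D3(BJ)/def2-SVP in the gas phase. At B3LYP-D3(BJ)/def2-SVP in the gas phase, free energy (harmonic, 1 atm) in place of electronic energy raises the barrier, counted from the separated molecules, by 11.9 kcal/mol.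

Now the treatment of the low modes: the same saddle point comes to a barrier that comes to 27.4 kcal/mol in free energy (low modes after Grimme, 1 atm) above the separated molecules at ωB97M-V/def2-TZVP//B3LYP-D3(BJ)/def2-SVP in the gas phase. At B3LYP-D3(BJ)/def2-SVP in the gas phase, free energy (low modes after Grimme, 1 atm) in place of electronic energy raises the barrier, counted from the separated molecules, by 13.2 kcal/mol.

What does the standard state do? With harmonic modes I write down a barrier that comes to 24.2 kcal/mol in free energy (harmonic, 1 M) above the separated molecules at ωB97M-V/def2-TZVP//B3LYP-D3(BJ)/def2-SVP in the gas phase. At B3LYP-D3(BJ)/def2-SVP in the gas phase, free energy (harmonic, 1 M) in place of electronic energy raises the barrier, counted from the separated molecules, by 10.0 kcal/mol. With Grimme's low modes the entry is a barrier that comes to 25.5 kcal/mol in free energy (low modes after Grimme, 1 M) above the separated molecules at ωB97M-V/def2-TZVP//B3LYP-D3(BJ)/def2-SVP in the gas phase. At B3LYP-D3(BJ)/def2-SVP in the gas phase, free energy (low modes after Grimme, 1 M) in place of electronic energy raises the barrier, counted from the separated molecules, by 11.3 kcal/mol.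

Back to electronic energy, and on to the level. Keeping the geometries, one set of structures, the saddle point and the minima on both sides as optimised at B3LYP-D3(BJ)/def2-SVP, gives a barrier in electronic energy above the separated molecules in the gas phase of 9.8 kcal/mol at B3LYP-D3(BJ)/def2-SVP, 7.6 kcal/mol at B3LYP-D3(BJ)/6-31G(d), 10.2 kcal/mol at PBE0-D3(BJ)/def2-SVP, 14.8 kcal/mol at ωB97X-D/6-311+G(d,p) and 14.2 kcal/mol at ωB97M-V/def2-TZVP.

Now the anchor is the geometry's own level. Swap only the basis set, and with B3LYP-D3(BJ)/def2-SVP as the reference, B3LYP-D3(BJ)/6-31G(d)//B3LYP-D3(BJ)/def2-SVP gives a barrier, counted from the separated molecules, that is 2.2 kcal/mol lower, in electronic energy in the gas phase. Swap only the functional, and with B3LYP-D3(BJ)/def2-SVP as the reference, PBE0-D3(BJ)/def2-SVP//B3LYP-D3(BJ)/def2-SVP moves the barrier, counted from the separated molecules, by no more than 0.4 kcal/mol, in electronic energy in the gas phase: the two values count as about the same. Swap both, and with B3LYP-D3(BJ)/def2-SVP as the reference, ωB97X-D/6-311+G(d,p)//B3LYP-D3(BJ)/def2-SVP gives a barrier, counted from the separated molecules, that is 5.0 kcal/mol higher, in electronic energy in the gas phase.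

Where does the step lead? The step shows a reaction energy that comes to -75.0 kcal/mol in electronic energy between the minima at the two ends of the path at B3LYP-D3(BJ)/def2-SVP in the gas phase. The path closes with a reaction energy that comes to -80.9 kcal/mol in electronic energy between the minima at the two ends of the path at ωB97M-V/def2-TZVP//B3LYP-D3(BJ)/def2-SVP in the gas phase.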